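`[CH:2]#[N+:5][CH2-:4].C[C:1]#[C:7]c1ccc(F)cc1>>C[C:1]1=[C:7](c2ccc(F)cc2)[CH2:4][N:5]=[CH:2]1`

`C[C:2]#[N+:5][CH2-:4].C[C:1]#[C:7]c1ccc(F)cc1>>C[C:2]1=[N:5][CH2:4][C:7](c2ccc(F)cc2)=[C:1]1C`

One class holds both reactions shown: taken from left to right as drawn, either one is a 1,3-dipolar cycloaddition of a nitrile ylide to an alkyne.

The one change between the two is the group on C2: the hydrogen member carries a hydrogen there, the methyl member a methyl group. On the left-hand side of each reaction stand two molecules. One is the nitrile ylide, a chain of C2, N5 and C4, with C2 triple-bonded to N5 and C4 a methylene end. The other is the alkyne, with a methyl group on C1 and a para-fluorophenyl group on C7. On the right-hand side stands one molecule, a five-membered ring of C1, C7, C4, N5 and C2. Two bonds are new there: C2-C1 and C4-C7. No bond is gone outright. C1-C7, a triple bond on the left-hand side, is a double bond on the right-hand side, and the carbon-nitrogen triple bond of the ylide is a double bond in the ring. The varied group sits directly on C2, an atom whose bonds change, on both sides: at the end of the ylide on the left-hand side, and on the ring carbon between N5 and C1 on the right-hand side.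

The same structures, those optimised in the gas phase, are used in both media; one definition serves both members: right-hand side less left-hand side, taken between the separate, relaxed molecules of the two sides; only the medium changes; the reaction energies stay electronic and at B3LYP-D3(BJ)/def2-SVP; reaction energies are ranked with their signs, the more negative being the lower, and not ranked at 1.0 kcal/mol or less apart.

Taken in the gas phase, the reaction energy is -89.5 kcal/mol in the hydrogen member's case and -90.7 kcal/mol in the methyl member's: a difference of 1.2 kcal/mol, and the methyl member lies lower.

The hydrogen member has a reaction energy of -89.2 kcal/mol in a conductor-like polarizable continuum model of toluene, the methyl member one of -90.6 kcal/mol: the methyl member is lower in reaction energy by 1.4 kcal/mol.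

On paper, the methyl member's reaction forwards and the hydrogen member's backwards add up to an exchange, whose energy is the methyl member's reaction energy less the hydrogen member's.

On going from the gas phase to the conductor-like model of toluene the reaction energy of the hydrogen member shifts by +0.3 kcal/mol, the one of the methyl member by +0.1 kcal/mol; that takes the difference from -1.2 kcal/mol to -1.4 kcal/mol: a change of 0.2 kcal/mol.

Within the class (175 counted pairs from 187 reactions), a pair's difference changes by a median of 0.2 kcal/mol, against 0.6 kcal/mol for a reaction energy alone, both as sizes; in eight pairs out of ten the change is 0.3 kcal/mol or less; a lower member is named in the gas phase in 99 pairs; in the conductor-like model of toluene that member stays lower in 93, gives way in none, and the call is too close in 6; this pair was itself counted.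

For a pair of the class that was not counted, the difference in the conductor-like model of toluene can be put equal to the one in the gas phase, a rule that is off by 0.3 kcal/mol or less eight times out of ten; in 93 of the 99 ranked pairs the lower member stays the same; for a single reaction energy the median shift is 0.6 kcal/mol, two times the difference's 0.2 kcal/mol or more; whether the continuum model is right in itself, these counts do not say.

The rule, applied to this pair, misses by 0.2 kcal/mol, within the 0.3 kcal/mol allowed; and the methyl member keeps the lower reaction energy from the gas phase to the conductor-like model of toluene.

How often such an estimate holds was counted on some computed cases of the class; for further cases it may hold less often.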